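Student: For the step `[CH:5]#[N+:4][S-:9].C[C:6](C)=[CH:3]c1ccccc1>>C[C:6]1(C)[S:9][N:4]=[CH:5][C@@H:3]1c1ccccc1`, how high is the barrier, and what does the transition state look like?

Tutor: On seeing these structures, the forecaster judged the nitrile sulfide to be a reactive and weakly stabilised species, and it reasoned that the intrinsic barrier should be low. Let me name things before we follow that thought further.

As drawn, from left to right, this step is a 1,3-dipolar cycloaddition of a nitrile sulfide to an alkene.

Partner A is `[CH:5]#[N+:4][S-:9]`, which bears N4, C5 and S9, and partner B is `C[C:6](C)=[CH:3]c1ccccc1`, which bears C3 and C6. Look at the left side of the drawing. In partner A the chain runs from C5 through N4 to S9, with a triple bond between C5 and N4, a formal positive charge on N4 and a formal negative charge on S9. In partner B a double bond joins C3 and C6; C3 carries the phenyl ring and a hydrogen, and C6 carries two methyl groups. On the right side, C5-C3 forms and S9-C6 forms. The product as drawn holds a five-membered ring. C5-N4 is drawn as a double bond there, and C3-C6 drops to a single bond. So there are three questions to settle: how long each new contact is at the saddle point, what the climb costs, and where on the path the saddle point sits.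

Now take the forecaster's reasoning step by step. It reasoned that C5-C3 paired two small carbon atoms, and, probably mistakenly, that the phenyl group on C3 stabilised the formation of that bond; a phenyl group normally favours bonding at the far carbon of the alkene, here C6. The forecaster expected S9-C6 to stay stretched at the saddle point, since a large sulfur atom had to meet a tertiary carbon. The forecaster argued that a van der Waals complex had to be partly undone on the way up, and that the two methyl groups on C6 should add some cost. Those two items were expected to come on top of the low intrinsic barrier. The forecaster concluded that a quite exothermic ring closure and long forming bonds should place the transition state early on the path.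

Now to the calculation, and to the saddle point itself. The stationary point has a single imaginary frequency of 367i cm-1, and the path runs in one stage. Begin with the contact between the two carbon ends, where the optimised structure has C5-C3 measuring 2.20 Å at the transition state. The forecast of 2.20 Å for C5-C3 was exactly right, which counts as a hit. Turn then to the sulfur end of partner A, where the calculation shows S9-C6 measuring 2.88 Å. The forecast of 2.60 Å for S9-C6 was 0.28 Å too short. For scale, the ring of the product holds C5-C3 measuring 1.52 Å at the product end of the path and S9-C6 measuring 1.88 Å. What does the motion over the saddle point look like? C5-C3 makes up 81% of the stretching of the two forming bonds in the imaginary mode, and S9-C6 makes up 19% of the stretching of the two forming bonds in the imaginary mode.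

Next comes the energy, and here the conventions need stating. The level is B3LYP-D3(BJ)/def2-TZVP//B3LYP-D3(BJ)/def2-SVP in the gas phase and the energies are given in electronic energy, unless something else is named; a barrier is counted from the complex of the two partners. It helps to split the climb into the price of bending each partner and the attraction between them. The electronic distortion energy of partner B at B3LYP-D3(BJ)/def2-SVP in the gas phase, 7.6 kcal/mol, is smaller than that of partner A, 14.9 kcal/mol. The 14.9 kcal/mol of electronic energy to distort partner A, the 7.6 kcal/mol of electronic energy to distort partner B and the electronic interaction energy of -17.4 kcal/mol between them add up to the barrier of 5.1 kcal/mol in electronic energy above the separated molecules at B3LYP-D3(BJ)/def2-SVP in the gas phase. Your question concerns another starting point, the complex of the two partners. The calculation gives a 14.2 kcal/mol barrier in electronic energy above the complex of the two partners at B3LYP-D3(BJ)/def2-TZVP//B3LYP-D3(BJ)/def2-SVP in the gas phase. The blind forecast of 14.0 kcal/mol for the barrier in electronic energy above the complex of the two partners at B3LYP-D3(BJ)/def2-TZVP//B3LYP-D3(BJ)/def2-SVP in the gas phase was 0.2 kcal/mol too low, which counts as a hit. Past the saddle point the path ends at the product, with a reaction energy in electronic energy between the minima at the two ends of the path at B3LYP-D3(BJ)/def2-TZVP//B3LYP-D3(BJ)/def2-SVP in the gas phase that comes to -34.7 kcal/mol.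

One question remains: where does the saddle point sit between the two ends? To answer it we need the bonding. The charges are IAO charges and the bond orders are of Wiberg's kind, in the IAO basis, at B3LYP-D3(BJ)/def2-SVP. The two new bonds show C5-C3 with a bond order of 0.30 at the transition state and S9-C6 with a bond order of 0.21. The two multiple bonds of the drawing show C5-N4 with a bond order of 2.24 and C3-C6 with a bond order of 1.54. Charge has shifted between the partners: partner A has taken up 0.05 e of charge at the transition state, and partner B has given up 0.05 e of charge at the transition state. Expressed as progress, C5-C3 stands at 30% of its change in bond order at the transition state, and S9-C6 stands at 23% of its change in bond order. The pair of new bonds has a synchronicity of 0.87 at the transition state. On average the two forming bonds stand at 27% of their change in bond order at the transition state. The blind forecast that the transition state would be early holds: this is an early transition state. On the same geometries the more reliable ωB97M-V/def2-TZVP gives this step a reaction energy of -46.0 kcal/mol. ωB97M-V/def2-TZVP also gives this step a barrier of 15.9 kcal/mol above the complex of the two partners, though there it is not clearly the better level.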